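How far along its path does the saddle point of this step lie, and where does that place the step among the steps of its class? At the reactant end of the path, before any bond has started to change, the molecule is one open chain, `C=C(/C=C/CCC/C=C/OC)C(F)(F)F`, with three carbon-carbon double bonds and no ring. The whole step, with its reacting atoms labelled, is `CO/[CH:7]=[CH:6]/CCC/[CH:3]=[CH:9]/[C:5](C(F)(F)F)=[CH2:8]>>CO[C@H:7]1[CH2:8][C:5](C(F)(F)F)=[CH:9][C@@H:3]2CCC[C@@H:6]21`. The step drawn here, read from left to right, is an intramolecular Diels-Alder reaction.

Reading along the chain from the oxygen end, a methoxy group stands on C7, and C7 is doubly bonded to C6. This pair of carbons is the dienophile. C6 carries one hydrogen and the tether, three methylene groups in a row that end on C3. C3 is doubly bonded to C9, C9 is singly bonded to C5, and C5 is doubly bonded to C8. The four carbons C3, C9, C5 and C8 are the diene. C8 is a methylene end with two hydrogens. C5 carries the trifluoromethyl group, so this group stands on an inner carbon of the diene, next to C8 and next to C9. C3 and C9 carry one hydrogen each.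

Two bonds form. C8-C7 is a new bond that joins the methylene end of the diene to the carbon bearing the methoxy group. C3-C6 is a new bond that joins the two carbons holding the tether. C7-C6 drops to a single bond, C8-C5 drops to a single bond, and C9-C3 drops to a single bond. C5-C9 rises to a double bond. No bond breaks and nothing leaves, so the product `CO[C@H]1CC(C(F)(F)F)=C[C@@H]2CCC[C@@H]21` is an isomer of the chain.

The product has two rings that share one bond, a six-membered ring and a five-membered ring. The ring with the tether holds C3 and C6, and the other ring holds these two carbons as well as C7, C8, C5 and C9. The methoxy group now stands on a saturated C7, which lies between C8 and C6. C8 remains a methylene group, and the trifluoromethyl group stands on C5, now doubly bonded to C9. C7, C3 and C6 are drawn as stereocentres.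

At B3LYP-D3(BJ)/def2-SVP in the gas phase: electronic energies, counted from the minimum at the reactant end of the path; a bond's progress is the share made of its change in Wiberg bond order between the path's two ends. The step has a barrier of 22.9 kcal/mol and a reaction energy of -36.4 kcal/mol. At the saddle point C8-C7 measures 2.29 Å (bond order 0.34) and C3-C6 measures 2.22 Å (bond order 0.37). 36%: so far, on the mean, the two forming bonds have come at the saddle point; over 166 steps of the class, computed alike, the median is 35%, and the middle eight tenths run from 33% to 38%: this step lies inside that span. These steps split at their median reaction energy, -36.3 kcal/mol: the more downhill half has its saddle points at a median of 34%, the other half at 37%: in this class the bonds have come less far at the saddle points of the more downhill steps; this step is of the more downhill half. Three classes computed alike, in the order of their median reaction energies, each with that median and with the median of how far the bonds have come at its saddle points: this step's class, 166 steps: -36.3 kcal/mol, 35%; a four-electron ring opening of a 2H-oxete, 209 steps: -27.6 kcal/mol, 48%; a loss of carbon monoxide from a furan-2,3-dione to an alpha-oxoketene, 158 steps: +18.8 kcal/mol, 69%. Within 3 points of the median of this step's class: there lie eight of ten or more of its steps, and so much a next step of the class has to allow for; less far the more downhill that next step is.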